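Let us put the step on the board and read it slowly: `C[Si](C)(C)[C:4](/[CH:6]=[CH:11]\[CH:3]=[CH2:2])=[CH:5]/[CH:7]=[CH2:1]>>C[Si](C)(C)[C:4]1=[CH:6]/[CH:11]=[CH:3]\[CH2:2][CH2:1]/[CH:7]=[CH:5]\1`. The trimethylsilyl group sits on C4, an interior carbon of the chain. C4 is bonded to C5 and C6, and each of those two carries one hydrogen. The reacting atoms are the chain ends, C1 and C2, and each of them is a methylene end with no substituent. Walking along the chain we pass C2, C3, C11, C6, C4, C5, C7 and C1: eight carbons, with four double bonds drawn in alternation with three single bonds. The silyl group stands three bonds from C1 and four bonds from C2.

On the right of the arrow the two ends are joined, and C2-C1 forms. The product is a ring of eight carbons that still carries the silyl group. C3-C11 rises to a double bond, C6-C4 rises to a double bond, and C5-C7 rises to a double bond. C2-C3 drops to a single bond, C11-C6 drops to a single bond, C4-C5 drops to a single bond, and C7-C1 drops to a single bond.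

The step drawn here, read from left to right, is an 8 pi electrocyclic ring closure of an octatetraene. The barrier is counted from the lowest conformer of the tetraene; the reactant end of the computed path is a coiled form of the chain that lies above that conformer, so a height counted from that end is smaller and is not the barrier of the reaction.

That leaves us with plain questions. How high is the saddle point? How far does that number move when we change the method, and how far when we place a continuum around the molecule?

We fix the convention before any energy goes on the board: the setting, unless another is named: electronic energy, ωB97M-V/def2-TZVP//B3LYP-D3(BJ)/def2-SVP, the gas phase, with a barrier measured from the reactant at its lowest located minimum. The calculation finds an 18.8 kcal/mol barrier above the reactant at its lowest located minimum, in electronic energy at ωB97M-V/def2-TZVP//B3LYP-D3(BJ)/def2-SVP in the gas phase.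

What does the same saddle point give under other methods? One set of structures, the saddle point and the minima on both sides as optimised at B3LYP-D3(BJ)/def2-SVP, gives a barrier in electronic energy above the reactant at its lowest located minimum in the gas phase of 12.9 kcal/mol at B3LYP-D3(BJ)/def2-SVP, 12.1 kcal/mol at PBE0-D3(BJ)/def2-SVP, 16.4 kcal/mol at ωB97X-D/def2-SVP and 18.8 kcal/mol at ωB97M-V/def2-TZVP. Now we compare two of these with the method that made the geometries. From B3LYP-D3(BJ)/def2-SVP to PBE0-D3(BJ)/def2-SVP//B3LYP-D3(BJ)/def2-SVP the barrier, counted from the reactant at its lowest located minimum, moves by 0.8 kcal/mol: the two values count as about the same; both barriers are in electronic energy in the gas phase. Next, from B3LYP-D3(BJ)/def2-SVP to ωB97X-D/def2-SVP//B3LYP-D3(BJ)/def2-SVP the barrier, counted from the reactant at its lowest located minimum, rises by 3.5 kcal/mol; both barriers are in electronic energy in the gas phase.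

Last comes the continuum. Start with acetonitrile: the barrier, counted from the reactant at its lowest located minimum, moves by 0.2 kcal/mol on the way from the gas phase into a conductor-like polarizable continuum model of acetonitrile, at B3LYP-D3(BJ)/def2-SVP, in electronic energy: the two values count as about the same. Also for acetonitrile, the barrier, counted from the reactant at its lowest located minimum, moves by 0.3 kcal/mol on the way from the gas phase into the SMD (solvation model based on density) continuum model of acetonitrile, at B3LYP-D3(BJ)/def2-SVP, in electronic energy: the two values count as about the same. For toluene, the barrier, counted from the reactant at its lowest located minimum, moves by 0.2 kcal/mol on the way from the gas phase into a conductor-like polarizable continuum model of toluene, at B3LYP-D3(BJ)/def2-SVP, in electronic energy: the two values count as about the same. Also for toluene, the barrier, counted from the reactant at its lowest located minimum, moves by 0.4 kcal/mol on the way from the gas phase into the SMD (solvation model based on density) continuum model of toluene, at B3LYP-D3(BJ)/def2-SVP, in electronic energy: the two values count as about the same.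

Where does the step lead? The step ends with a reaction energy of -20.8 kcal/mol between the minima at the two ends of the path, in electronic energy at B3LYP-D3(BJ)/def2-SVP in the gas phase. The step carries a reaction energy of -21.7 kcal/mol between the minima at the two ends of the path, in electronic energy at ωB97M-V/def2-TZVP//B3LYP-D3(BJ)/def2-SVP in the gas phase.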